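Begin with the ring: here is the reaction as drawn, `CO[c:5]1o[cH:8][cH:1][cH:3]1.Fc1cc(F)cc([CH:2]=[O:9])c1>>CO[C@@:5]12O[C@@H:8]([CH:1]=[CH:3]1)[O:9][C@H:2]2c1cc(F)cc(F)c1`, and at its saddle point the reacting atoms form a ring of six atoms. Which atoms are they? You walk round C5, C3, C1, C8, O9 and C2, and this saddle point is endo. Now read the two partners. In the first, `CO[c:5]1[cH:3][cH:1][cH:8]o1`, C5 carries the methoxy group, and C5 and C8 are the two carbons joined to the ring oxygen. In the second, `[O:9]=[CH:2]c1cc(F)cc(F)c1`, C2 and O9 make up the aldehyde group on the difluorophenyl ring.

What must change on the way to the product? C5-C2 forms, and C8-O9 forms. C3-C1 rises to a double bond. C5-C3 drops to a single bond, C1-C8 drops to a single bond, and C2-O9 drops to a single bond. As drawn, from left to right, this step is a hetero-Diels-Alder reaction of a diene with a heterodienophile.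

Where does the structure of the saddle point come from? The saddle point and the minima on both sides were optimised at B3LYP-D3(BJ)/def2-SVP, and every other level you meet today is a single point on those geometries. That leaves you with open questions. How high is the barrier? How far does the number differ from level to level? Which sign does the reaction energy carry at each level?

The level is B3LYP-D3(BJ)/def2-SVP in the gas phase, the energies are given in electronic energy and a barrier is counted from the separated molecules, unless something else is named. For the step in front of you, the calculation finds a barrier that comes to 21.6 kcal/mol in electronic energy above the separated molecules at B3LYP-D3(BJ)/def2-SVP in the gas phase. For the whole step you get a reaction energy that comes to 3.9 kcal/mol in electronic energy between the separate, relaxed molecules of the two sides at B3LYP-D3(BJ)/def2-SVP in the gas phase.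

Now the single points. Three of them use the same functional and differ in their basis set, so take those as a series. The first one has a barrier that comes to 20.6 kcal/mol in electronic energy above the separated molecules at M06-2X/6-31G(d)//B3LYP-D3(BJ)/def2-SVP in the gas phase. Its partner for the whole step is a reaction energy that comes to -3.8 kcal/mol in electronic energy between the separate, relaxed molecules of the two sides at M06-2X/6-31G(d)//B3LYP-D3(BJ)/def2-SVP in the gas phase. What is the shift? With B3LYP-D3(BJ)/def2-SVP as the reference, M06-2X/6-31G(d)//B3LYP-D3(BJ)/def2-SVP moves the barrier, counted from the separated molecules, by no more than 1.0 kcal/mol, in electronic energy in the gas phase: the two values count as about the same.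

Next in the series stands a barrier that comes to 22.3 kcal/mol in electronic energy above the separated molecules at M06-2X/6-311+G(d,p)//B3LYP-D3(BJ)/def2-SVP in the gas phase. Beside it you write a reaction energy that comes to -1.2 kcal/mol in electronic energy between the separate, relaxed molecules of the two sides at M06-2X/6-311+G(d,p)//B3LYP-D3(BJ)/def2-SVP in the gas phase. And the shift here? With B3LYP-D3(BJ)/def2-SVP as the reference, M06-2X/6-311+G(d,p)//B3LYP-D3(BJ)/def2-SVP moves the barrier, counted from the separated molecules, by no more than 0.7 kcal/mol, in electronic energy in the gas phase: the two values count as about the same.

The series closes with a barrier that comes to 24.4 kcal/mol in electronic energy above the separated molecules at M06-2X/def2-TZVP//B3LYP-D3(BJ)/def2-SVP in the gas phase. For the two sides of the step you note a reaction energy that comes to 1.2 kcal/mol in electronic energy between the separate, relaxed molecules of the two sides at M06-2X/def2-TZVP//B3LYP-D3(BJ)/def2-SVP in the gas phase. Again the shift: with B3LYP-D3(BJ)/def2-SVP as the reference, M06-2X/def2-TZVP//B3LYP-D3(BJ)/def2-SVP gives a barrier, counted from the separated molecules, that is 2.8 kcal/mol higher, in electronic energy in the gas phase.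

One single point with another functional remains. There you read a barrier that comes to 22.8 kcal/mol in electronic energy above the separated molecules at ωB97X-D/def2-SVP//B3LYP-D3(BJ)/def2-SVP in the gas phase. The two sides of the step stand at a reaction energy that comes to -0.8 kcal/mol in electronic energy between the separate, relaxed molecules of the two sides at ωB97X-D/def2-SVP//B3LYP-D3(BJ)/def2-SVP in the gas phase. And its shift? With B3LYP-D3(BJ)/def2-SVP as the reference, ωB97X-D/def2-SVP//B3LYP-D3(BJ)/def2-SVP gives a barrier, counted from the separated molecules, that is 1.2 kcal/mol higher, in electronic energy in the gas phase.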